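Notes to self on the methyl shift in `CN([O-])[N+](C)=O`, which gives `CON(C)N=O`.

The forecaster thought of a methyl group handed over within one molecule, from a positively charged nitrogen to a negatively charged oxygen. The labelled reaction is `C[N:8]([N+:7](=O)[CH3:4])[O-:9]>>C[N:8]([N:7]=O)[O:9][CH3:4]`. Reading the drawing myself: C4 is the methyl carbon, bonded to N7 in the reactant and to O9 in the product. N7 carries the formal plus charge and O9 the formal minus charge in the reactant, and the product is drawn without formal charges. N7 is bonded to N8, and N8 is bonded to O9. Two bonds change as drawn: C4-N7 breaks and C4-O9 forms. With N8 in between, the reacting atoms C4, N7, N8 and O9 make a ring of four atoms at the transition state.

Now the forecaster's reasoning. The forecaster pictured a tight four-centre arrangement in which the oxygen would have to reach the methyl carbon from the same side as the departing nitrogen. It reasoned that this should give poorer overlap than a backside displacement, so the barrier should be raised by it. The forecaster judged the oxide oxygen to be an excellent nucleophile and the cationic nitrogen a good leaving group, and it thought that these would keep the barrier from being extreme. On the geometry, the forecaster expected the breaking bond to be only moderately stretched, and it expected the forming bond to be slightly longer than that, with the two distances close to one another. For the look of the saddle point, the forecaster concluded that it would be central.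

Next, what the calculation gives, geometry before energy. The saddle point has 2.17 Å for C4-N7 and 2.11 Å for C4-O9 at the transition state. The forecaster's guess that the forming bond would be slightly longer than the breaking bond does not hold. A definition I need for the rest: by bond order is meant the Wiberg bond order in the IAO basis, by charge the IAO charge, at B3LYP-D3(BJ)/def2-SVP on the data set's geometries. At that same geometry the calculation gives a bond order of 0.35 for C4-N7 at the transition state and a bond order of 0.39 for C4-O9. The neighbouring bond in the ring shows a bond order of 1.12 for N8-O9. On how far each changing bond has come: C4-N7 stands at 64% of its change in bond order, and C4-O9 stands at 41% of its change in bond order. Comparing the two: C4-N7 is further along than C4-O9 at the transition state. As one figure for both: on average the two forming and breaking bonds stand at 53% of their change in bond order at the transition state. The charges on the three atoms that trade the methyl group are 0.16 e on N7, -0.26 e on C4 and -0.45 e on O9.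

For the energies, the convention: energies are given in electronic energy at B3LYP-D3/TZVP in the gas phase, unless something else is named, and a barrier is counted from the reactant as the data set optimised it on its own. The energies are the RGD1 data set's own, at B3LYP-D3/TZVP; the set assigned the saddle point to this reaction with a trained classifier and reports no path followed from it at a DFT level; bond orders and charges are ours, at B3LYP-D3(BJ)/def2-SVP on the data set's geometries. The data set lists this step in the opposite direction: the side told here as the reactant is the one that it lists as the product, and the barrier told here is counted from the data set's own energies of the saddle point and of that side.

The calculation gives a 50.2 kcal/mol barrier in electronic energy at B3LYP-D3/TZVP in the gas phase (above the reactant as the data set optimised it on its own). For the two sides set against each other it gives a reaction energy in electronic energy at B3LYP-D3/TZVP in the gas phase (between the molecules of the two sides, each as the data set optimised it on its own) that comes to -0.1 kcal/mol. For the back reaction it gives a reverse barrier of 50.3 kcal/mol in electronic energy at B3LYP-D3/TZVP in the gas phase (above the product as the data set optimised it on its own).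

Verdicts, item by item. On the barrier: the blind forecast of 30.0 kcal/mol for the barrier in electronic energy at B3LYP-D3/TZVP in the gas phase (above the reactant as the data set optimised it on its own) came out 20.2 kcal/mol too low. On the breaking bond: the blind forecast of 2.00 Å for C4-N7 at the transition state came out 0.17 Å too short. On the forming bond: the forecast of 2.08 Å for C4-O9 came out 0.03 Å too short, which counts as a hit. On the position of the saddle point: the blind forecast that the transition state would be central holds: the saddle point is central.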